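Question: for the rearrangement `N[C:9]1([C:7]#[C:6][NH2:3])C[CH2:8]1>>N[C:9]1=[C:7]([C-:6]=[NH2+:3])[CH2:8]C1`, what do the structures alone lead one to say about the barrier, the two critical distances and the position of the transition state, and what does the calculation give on each point?

The forecaster thought of a migration on seeing the structures: a ring carbon that leaves one neighbour and attaches itself to the next atom along. That much can be read from the drawing. In the reactant `[NH2:3][C:6]#[C:7][C:9]1(N)C[CH2:8]1`, C8 is a methylene carbon of a three-membered ring and is bonded to C9, the ring carbon that carries an amino group and the alkyne. C7 is the alkyne carbon attached to C9, C6 is the other alkyne carbon, and N3 is the amino nitrogen on C6. In the product `N[C:9]1=[C:7]([C-:6]=[NH2+:3])[CH2:8]C1`, C9-C8 breaks and C8-C7 forms, so the small ring has become a four-membered ring. C9-C7 rises to a double bond inside that ring, C6-C7 drops from a triple to a single bond, and N3-C6 rises to a double bond. C6 is drawn with a negative formal charge and N3 with a positive one. At the saddle point the reacting atoms C7, C8 and C9 make up a ring of three atoms.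

The forecaster reasoned that the electrons of the triple bond would be pushed onto C6, leaving there a divalent carbon supported by its amino neighbour. It thought that trading a triple bond for such a carbon should cost energy, and that the change of ring size and the amino group on C9 would pay back only part of it. The forecaster concluded that the climb should be that of a bond reorganisation with no outside help. The forecaster inferred that the transition state would resemble the product, because it expected the step to cost energy. For the geometry, the forecaster pictured the migrating carbon roughly midway between its old and new partners, so that the two distances should come out close to each other. It expected the breaking bond to be strongly stretched and the forming bond to be a little longer than that.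

Now the calculation, beginning with the geometry. The bond that has to give way starts as C9-C8 at 1.52 Å at the reactant end of the path. The optimised saddle point has C9-C8 at 1.96 Å at the transition state. For this distance, the forecast of 1.90 Å for C9-C8 was 0.06 Å too short, which counts as a hit. The new bond will end as C8-C7 at 1.55 Å at the product end of the path. On the way there, the saddle point shows C8-C7 at 2.12 Å at the transition state. The forecast of 1.95 Å for C8-C7 was 0.17 Å too short.

The energy comes next, and one convention applies to it: what follows is electronic energy at ωB97M-V/def2-TZVP on geometries from B3LYP-D3(BJ)/def2-SVP in the gas phase wherever nothing else is named, with each barrier counted from the minimum at the reactant end of the path. The climb from the reactant comes out as a 45.6 kcal/mol barrier in electronic energy above the minimum at the reactant end of the path at ωB97M-V/def2-TZVP//B3LYP-D3(BJ)/def2-SVP in the gas phase. On the height, the blind forecast of 42.0 kcal/mol for the barrier in electronic energy above the minimum at the reactant end of the path at ωB97M-V/def2-TZVP//B3LYP-D3(BJ)/def2-SVP in the gas phase was 3.6 kcal/mol too low.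

What remains is the question of how far the bonds have come when the top is reached. A word on the quantities used: the bond orders are of Wiberg's kind, in the IAO basis and the charges are IAO charges, at B3LYP-D3(BJ)/def2-SVP. For the migrating carbon's old bond, C9-C8 has made 60% of its change in bond order at the transition state. For its new one, C8-C7 has made 35% of its change in bond order. Over both, on average the two forming and breaking bonds stand at 48% of their change in bond order. Regarding the place of the saddle point along the path, the blind forecast that the transition state would be late does not hold: the saddle point is central.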